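`Br/[C:2](=[CH:8]\CCCC[CH:6]=[CH2:5])[CH:7]=[CH2:9]`

Study note, one step. Bromine sits on C2. C2 has a double bond to C8 and a single bond to C7, and C7 has a double bond to the methylene end C9. C8 carries a chain of four methylene groups that ends at C6, and C6 has a double bond to the methylene end C5. The reaction as drawn: `Br/[C:2](=[CH:8]\CCCC[CH:6]=[CH2:5])[CH:7]=[CH2:9]>>Br[C:2]1=[CH:7][CH2:9][CH2:5][C@@H:6]2CCCC[C@@H:8]21`.

As drawn, from left to right, this step is an intramolecular Diels-Alder reaction. The new bonds are C8-C6 and C9-C5. C2-C7 rises to a double bond, while C8-C2, C7-C9 and C6-C5 each drop to a single bond. The bromine stays on C2. The product has two six-membered rings sharing one bond. The ring fusion at the saddle point is cis.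

The forecaster reasoned that the alkene partner carries no activating group, and that the barrier should look like that of a plain diene adding to a plain alkene. The bromine on C2 should polarise the diene a little and lower the barrier slightly. The forecaster argued that the tether would pre-organise the partners, and that folding the chain would cost energy counted in the barrier. The forecaster expected the barrier to sit a little below that of a free intermolecular addition of this type. For the energy of the whole step, the forecaster reasoned that trading two pi bonds for two sigma bonds would be strongly downhill. The forecaster thought the cis-fused product would trim that somewhat, but the step should stay strongly downhill.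

Now for real values. What follows is electronic energy at ωB97M-V/def2-TZVP on geometries from B3LYP-D3(BJ)/def2-SVP in the gas phase, with each barrier counted from the reactant at its lowest located minimum, wherever nothing else is named. The calculation puts this step at a barrier of 27.0 kcal/mol at ωB97M-V/def2-TZVP//B3LYP-D3(BJ)/def2-SVP in the gas phase, in electronic energy, above the reactant at its lowest located minimum. The blind forecast of 24.0 kcal/mol for the barrier in electronic energy above the reactant at its lowest located minimum at ωB97M-V/def2-TZVP//B3LYP-D3(BJ)/def2-SVP in the gas phase was 3.0 kcal/mol too low.

Next, the level of theory. One set of structures, the saddle point and the minima on both sides as optimised at B3LYP-D3(BJ)/def2-SVP, gives a barrier in electronic energy above the reactant at its lowest located minimum in the gas phase of 20.9 kcal/mol at B3LYP-D3(BJ)/def2-SVP, 27.8 kcal/mol at B3LYP/6-31G(d), 20.8 kcal/mol at B3LYP-D3(BJ)/6-31G(d), 24.6 kcal/mol at ωB97X-D/def2-SVP and 27.0 kcal/mol at ωB97M-V/def2-TZVP. Going through the shifts, set against B3LYP-D3(BJ)/def2-SVP, B3LYP/6-31G(d)//B3LYP-D3(BJ)/def2-SVP raises the barrier, counted from the reactant at its lowest located minimum, by 6.9 kcal/mol; both barriers are in electronic energy in the gas phase. Adding the next one, set against B3LYP-D3(BJ)/def2-SVP, B3LYP-D3(BJ)/6-31G(d)//B3LYP-D3(BJ)/def2-SVP moves the barrier, counted from the reactant at its lowest located minimum, by 0.1 kcal/mol: the two values count as about the same; both barriers are in electronic energy in the gas phase. Then, set against B3LYP-D3(BJ)/def2-SVP, ωB97X-D/def2-SVP//B3LYP-D3(BJ)/def2-SVP raises the barrier, counted from the reactant at its lowest located minimum, by 3.7 kcal/mol; both barriers are in electronic energy in the gas phase.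

Where the step leads comes at the end. The path ends with a reaction energy of -43.8 kcal/mol at ωB97M-V/def2-TZVP//B3LYP-D3(BJ)/def2-SVP in the gas phase, in electronic energy, between the minima at the two ends of the path. The step also carries a reaction energy of -42.1 kcal/mol at B3LYP-D3(BJ)/def2-SVP in the gas phase, in electronic energy, between the minima at the two ends of the path. The product stands at a reaction energy of -44.3 kcal/mol at ωB97M-V/def2-TZVP//B3LYP-D3(BJ)/def2-SVP in the gas phase, in electronic energy, between the reactant and the product, each at its lowest located minimum. The blind forecast of -38.0 kcal/mol for the reaction energy in electronic energy between the reactant and the product, each at its lowest located minimum at ωB97M-V/def2-TZVP//B3LYP-D3(BJ)/def2-SVP in the gas phase was 6.3 kcal/mol too high.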